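Student: How does formamide hand two hydrogens to an amidine, and in what sequence do the bonds change along the way?

Start with the drawn structures. The amidine is `[H]/N=[C:4](/C)[NH2:7]`. Its carbon C4 carries a methyl group, an imine nitrogen and the amino nitrogen N7. Formamide is `O=[CH:3][NH2:1]`. Its carbon C3 carries the carbonyl oxygen, the hydrogen H3 and the nitrogen N1, and N1 bears H1. The products are the imine `[H]/N=[CH:4]/C`, isocyanic acid `[NH:1]=[C:3]=O` and ammonia `[NH3:7]`. To get there, C4-H3 forms and N7-H1 forms. C3-H3 breaks, N1-H1 breaks, and C4-N7 breaks. The reacting atoms make up a ring of six atoms at the transition state.

What would one expect from these structures alone? The forecaster reasoned that the formyl hydrogen is bound strongly and is made only weakly hydridic by the neighbouring nitrogen. It reasoned that C4 is steadied by its two nitrogens and would resist taking up H3. With no catalyst and no strongly polarised partner, the forecaster expected a high cost for a fragmentation of several bonds. The forecaster thought that C4 must draw the hydride out of its old bond, so that C3-H3 should stretch before C4-H3 becomes a real bond. The forecaster argued that strong bonds must be given up before the new ones pay back, so the transition state should be late. It pictured the proton shuttle and the release of ammonia as trailing the hydride motion, so the path would run in two stages.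

Now walk the path. Two conventions are needed: what follows is electronic energy at B3LYP-D3(BJ)/def2-SVP in the gas phase wherever nothing else is named, with each barrier counted from the complex of the two partners, and bond orders are Wiberg bond orders in the IAO basis.

Look at the proton H1 between its two nitrogens, and then at what the hydride and the amino group show at the same place: 26% into the stretch of the path in which the bonds change, the electronic energy at B3LYP-D3(BJ)/def2-SVP in the gas phase stands at 53.0 kcal/mol above the complex of the two partners; C4-H3 is 1.64 Å long (bond order 0.14), N7-H1 is 1.35 Å long (0.39), C3-H3 is 1.13 Å long (0.77), N1-H1 is 1.30 Å long (0.53), C4-N7 is 1.64 Å long (0.84).

On the proton and the hydride, the calculation finds that along the path N1-H1 changes before C3-H3. The forecaster's guess that the proton shuttle would trail the hydride motion therefore does not hold. For the two bonds to H1, along the path N1-H1 and N7-H1 change together. For the leaving group, along the path N7-H1 changes before C4-N7.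

Where is the top? In the calculation the transition state comes at 50% of the stretch of the path in which the bonds change. The climb to it comes out as a barrier of 69.1 kcal/mol in electronic energy above the complex of the two partners at B3LYP-D3(BJ)/def2-SVP in the gas phase. A single-point refinement on the same geometry yields a barrier of 78.4 kcal/mol in electronic energy above the complex of the two partners at ωB97M-V/def2-TZVP//B3LYP-D3(BJ)/def2-SVP in the gas phase.

Next look at the product end, where the thing to watch is the separation of ammonia from C4 and of H3 from C3: 99% into the stretch of the path in which the bonds change, the electronic energy at B3LYP-D3(BJ)/def2-SVP in the gas phase stands at 43.3 kcal/mol above the complex of the two partners; C4-H3 is 1.09 Å long (bond order 0.90), N7-H1 is 1.02 Å long (0.90), C3-H3 is 1.94 Å long (0.03), N1-H1 is 2.02 Å long (0.04), C4-N7 is 2.27 Å long (0.12).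

That leaves the four verdicts. The height: the blind forecast of 48.0 kcal/mol for the barrier in electronic energy above the complex of the two partners at B3LYP-D3(BJ)/def2-SVP in the gas phase lies 21.1 kcal/mol under the calculated value. The blind forecast that C3-H3 would change before C4-H3 along the path stays open: the calculation does not settle it. As to where the saddle point sits, the forecast that the transition state would be late holds: judged by how far the bond changes have come, the transition state is late. Finally, for the shape of the path, the forecast that the path would run in two stages does not hold: the path runs in one stage.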